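`Cl/[CH:5]=[CH:9]/[CH:11]=[CH2:4].O=C1C=C(Cl)C(=O)[CH:8]=[CH:7]1`
`Cl/[CH:5]=[CH:9]/[CH:11]=[CH2:4].O=C1C=CC(=O)[CH:10]=[C:6]1Cl`

What do the eight rival paths by which `[CH2:4]=[CH:11]/[CH:9]=[CH:5]/Cl` adds across a ring double bond of `O=C1C=CC(=O)C(Cl)=C1` look like at their transition states, and what barriers do they have?

Two new bonds have to form, from C4 and from C5, the ends of the diene, to the two carbons of one ring double bond of the dienophile. In the same step C9-C5 and C4-C11 drop to single bonds, C11-C9 rises to a double bond, and the ring double bond, C7-C8 or C6-C10, drops to a single bond. No bond breaks outright. The diene carries its chlorine on C5. Of the two ring double bonds of the dienophile, C7-C8 has hydrogen on both carbons, and C6-C10 has chlorine on C6.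

Each double bond allows two pairings. C4-C7 with C5-C8 belongs to path 1 and path 2, C4-C8 with C5-C7 to path 3 and path 4, C4-C6 with C5-C10 to path 5 and path 6, and C4-C10 with C5-C6 to path 7 and path 8. Path 1, path 3, path 5 and path 7 are endo; path 2, path 4, path 6 and path 8 are exo. In all of them the reacting atoms form a ring of six atoms at the transition state. How far have the two new bonds come at each transition state? Which barrier goes with which pairing and shape?

The bond orders are of Wiberg's kind, in the IAO basis, at B3LYP-D3(BJ)/def2-SVP. The transition state is early in all eight paths.

In the endo pairing of C4 with C7 and C5 with C8, the two forming bonds have made 36% of their change in bond order on average at the transition state of path 1. In the exo pairing of C4 with C6 and C5 with C10, the two forming bonds have made 36% of their change in bond order on average at the transition state of path 6. Joining C4 to C8 and C5 to C7 in the exo shape, the two forming bonds have made 36% of their change in bond order on average at the transition state of path 4. Joining C4 to C10 and C5 to C6 in the endo shape, the two forming bonds have made 34% of their change in bond order on average at the transition state of path 7. In the endo form of the C4 to C8 pairing, the two forming bonds have made 36% of their change in bond order on average at the transition state of path 3. In the exo form of the C4 to C10 pairing, the two forming bonds have made 36% of their change in bond order on average at the transition state of path 8. In the exo form of the C4 to C7 pairing, the two forming bonds have made 36% of their change in bond order on average at the transition state of path 2. For the endo form of the C4 to C6 pairing, the two forming bonds have made 37% of their change in bond order on average at the transition state of path 5.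

Where C6 and C10 take part, how do the two new bonds stand against each other? In the exo pairing of C4 with C6, C4-C6 stands at 37% of its change in bond order at the transition state of path 6, and C5-C10 stands at 35% of its change in bond order. C4-C6 and C5-C10 are about equally far along at the transition state of path 6. With C4 joining C10 in the endo shape, C4-C10 stands at 50% of its change in bond order at the transition state of path 7, and C5-C6 stands at 18% of its change in bond order. C4-C10 is further along than C5-C6 at the transition state of path 7. For the exo counterpart, at the transition state of path 8, C5-C6 is less advanced than C4-C10. For the endo pairing of C4 with C6, at the transition state of path 5, C5-C10 and C4-C6 are about equally far along.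

Now the barriers. Barriers are counted from the separated molecules; unless something else is named they are given in electronic energy, in the gas phase, at ωB97M-V/def2-TZVP//B3LYP-D3(BJ)/def2-SVP.

The endo structure with C4 on C7 has a barrier on path 1 of 13.4 kcal/mol in electronic energy above the separated molecules at ωB97M-V/def2-TZVP//B3LYP-D3(BJ)/def2-SVP in the gas phase. The exo structure with C4 on C6 shows a barrier on path 6 of 19.3 kcal/mol in electronic energy above the separated molecules at ωB97M-V/def2-TZVP//B3LYP-D3(BJ)/def2-SVP in the gas phase. The exo structure with C4 on C8 has a barrier on path 4 of 17.2 kcal/mol in electronic energy above the separated molecules at ωB97M-V/def2-TZVP//B3LYP-D3(BJ)/def2-SVP in the gas phase. The endo structure with C4 on C10 comes to a barrier on path 7 of 14.2 kcal/mol in electronic energy above the separated molecules at ωB97M-V/def2-TZVP//B3LYP-D3(BJ)/def2-SVP in the gas phase. The endo structure with C4 on C8 has a barrier on path 3 of 13.7 kcal/mol in electronic energy above the separated molecules at ωB97M-V/def2-TZVP//B3LYP-D3(BJ)/def2-SVP in the gas phase. The exo structure with C4 on C10 shows a barrier on path 8 of 17.3 kcal/mol in electronic energy above the separated molecules at ωB97M-V/def2-TZVP//B3LYP-D3(BJ)/def2-SVP in the gas phase. The exo structure with C4 on C7 has a barrier on path 2 of 17.0 kcal/mol in electronic energy above the separated molecules at ωB97M-V/def2-TZVP//B3LYP-D3(BJ)/def2-SVP in the gas phase. The endo structure with C4 on C6 comes to a barrier on path 5 of 16.2 kcal/mol in electronic energy above the separated molecules at ωB97M-V/def2-TZVP//B3LYP-D3(BJ)/def2-SVP in the gas phase.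

Across the eight, the lowest barriers in electronic energy above the separated molecules at ωB97M-V/def2-TZVP//B3LYP-D3(BJ)/def2-SVP in the gas phase in the series are about the same: 13.4 kcal/mol on path 1, 13.7 kcal/mol on path 3 and 14.2 kcal/mol on path 7, and the highest barrier in electronic energy above the separated molecules at ωB97M-V/def2-TZVP//B3LYP-D3(BJ)/def2-SVP in the gas phase in the series is 19.3 kcal/mol, on path 6. They span a range of 5.9 kcal/mol between the lowest and the highest value of the barrier in electronic energy above the separated molecules at ωB97M-V/def2-TZVP//B3LYP-D3(BJ)/def2-SVP in the gas phase in the series. For path 1 beside path 3, the barrier in electronic energy above the separated molecules at ωB97M-V/def2-TZVP//B3LYP-D3(BJ)/def2-SVP in the gas phase of path 3 and that of path 1 lie 0.3 kcal/mol apart, which counts as about the same, and path 1 and path 3 lie too close to name a winner.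

Path 1 and path 2 share their pairing, one endo and one exo: from path 1 to path 2 the barrier in electronic energy above the separated molecules at ωB97M-V/def2-TZVP//B3LYP-D3(BJ)/def2-SVP in the gas phase goes up by 3.6 kcal/mol, from 13.4 kcal/mol to 17.0 kcal/mol. Path 5 and path 7 are both endo, on C6-C10, with opposite pairings: the barrier in electronic energy above the separated molecules at ωB97M-V/def2-TZVP//B3LYP-D3(BJ)/def2-SVP in the gas phase on path 7, 14.2 kcal/mol, is lower than that on path 5, 16.2 kcal/mol.

Does the reaction energy go along with the barrier here?

Among the eight paths, in eight of the ten pairs that differ in both, the lower barrier in electronic energy above the separated molecules at ωB97M-V/def2-TZVP//B3LYP-D3(BJ)/def2-SVP in the gas phase goes with the higher reaction energy between the separate, relaxed molecules of the two sides, in the other two with the lower; in ten further pairs the barrier differs though the reaction energy does not.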